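I start with what is drawn. One partner is `CO[c:9]1o[cH:1][cH:2][cH:5]1`, a furan ring of five atoms. A methoxy group sits on C9, so C9 carries two oxygens. C1, the other carbon beside the ring oxygen, carries hydrogen. C2 and C5 lie between them. The other partner is `Clc1ccccc1[CH:6]=[O:3]`, an aldehyde, with C6 as the carbonyl carbon and O3 as its oxygen. The aryl ring sits directly on C6. The whole step is `CO[c:9]1o[cH:1][cH:2][cH:5]1.Clc1ccccc1[CH:6]=[O:3]>>CO[C@@:9]12O[C@@H:1]([CH:2]=[CH:5]1)[C@H:6](c1ccccc1Cl)[O:3]2`. I read two new bonds off it. C1-C6 forms, and C9-O3 forms. C2-C5 rises to a double bond, while C6-O3, C1-C2 and C5-C9 drop to single bonds. C9 ends up bonded to three oxygens.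

Now the one change. It sits on the aryl ring, one atom away from C6, which gains a bond. The 2-chlorophenyl member has its chlorine on the ring carbon beside the point of attachment. The 3-fluorophenyl member uses `O=Cc1cccc(F)c1`, with fluorine in the meta position. The halogen itself touches no reacting atom.

The forecaster reasoned that C1 would be the nucleophilic end and C6 the electrophilic one. The barrier should then respond to how electrophilic C6 would be and how well O3 would take up negative charge. Both halogens were expected to withdraw electron density inductively. A meta fluorine should pull moderately. The forecaster thought the ortho chlorine would pull harder on C6 and O3 because it would sit closer to them. The forecaster reasoned that the chlorine would also twist the aryl ring partly out of conjugation in the free aldehyde, which should raise the reactant slightly, but it was mistaken about the twist: the free aldehyde is essentially planar, with O3 pointing away from the chlorine. The forecaster concluded that the 2-chlorophenyl member should have the lower barrier; it judged how wide the gap would be.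

The level is ωB97M-V/def2-TZVP//B3LYP-D3(BJ)/def2-SVP in the gas phase, the energies are given in electronic energy and a barrier is counted from the separated molecules, unless something else is named. The blind forecast that the 2-chlorophenyl member would have the lower barrier holds: the barrier in electronic energy above the separated molecules at ωB97M-V/def2-TZVP//B3LYP-D3(BJ)/def2-SVP in the gas phase for the 2-chlorophenyl member, 13.5 kcal/mol, is lower than that for the 3-fluorophenyl member, 16.0 kcal/mol. As for the width of the gap, the blind forecast of 1.2 kcal/mol for the gap by which the 2-chlorophenyl member would lie below the other, both barriers taken in electronic energy above the separated molecules at ωB97M-V/def2-TZVP//B3LYP-D3(BJ)/def2-SVP in the gas phase, came out 1.3 kcal/mol too small, which counts as a hit. I write the result down from the 3-fluorophenyl side: the barrier in electronic energy above the separated molecules at ωB97M-V/def2-TZVP//B3LYP-D3(BJ)/def2-SVP in the gas phase of the 3-fluorophenyl member lies 2.5 kcal/mol above that of the 2-chlorophenyl member.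

Now each transition state in turn. By bond order is meant the Wiberg bond order in the IAO basis, by charge the IAO charge, at B3LYP-D3(BJ)/def2-SVP. In the 2-chlorophenyl member the reacting atoms form a ring of six atoms, exo. In the 3-fluorophenyl member they form a ring of six atoms, exo. How do C1-C6 and C9-O3 stand against each other? At the transition state of the 2-chlorophenyl member, C9-O3 is less advanced than C1-C6. C1-C6 is further along than C9-O3 at the transition state of the 3-fluorophenyl member. Now I set the two members side by side: the two members are about the same in the share of its change in bond order that C1-C6 has made, the share of its change in bond order that C9-O3 has made, the charge on C1, the charge on C9, the charge on C6 and the charge on O3, all at the transition state. Where on the path do they stand? The transition state is central in both members.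

Where does the step end? The product is `CO[C@]12C=C[C@H](O1)[C@H](c1ccccc1Cl)O2` for the 2-chlorophenyl member. The reaction energy in electronic energy between the separate, relaxed molecules of the two sides at ωB97M-V/def2-TZVP//B3LYP-D3(BJ)/def2-SVP in the gas phase for the 2-chlorophenyl member, -6.3 kcal/mol, is lower than that for the 3-fluorophenyl member, -3.9 kcal/mol. I close on the barriers once again: the barrier in electronic energy above the separated molecules at B3LYP-D3(BJ)/def2-SVP in the gas phase for the 3-fluorophenyl member, 15.3 kcal/mol, is higher than that for the 2-chlorophenyl member, 12.9 kcal/mol.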